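`CC[C:1](=[O:2])[CH2:5][B:6](OC)OC`

Which bonds have to be made and broken in this step, and how high is its barrier?

The bonds to look at are B6-O2 and B6-C5, with C5-C1 and C1-O2 beside them, and all four can be found by their labels in the reaction as drawn: `CC[C:1](=[O:2])[CH2:5][B:6](OC)OC>>CC[C:1]([O:2][B:6](OC)OC)=[CH2:5]`. The step drawn here, read from left to right, is a 1,3-shift of boron from carbon to oxygen in an alpha-boryl ketone.

Let us go through the reactant, `CC[C:1](=[O:2])[CH2:5][B:6](OC)OC`, patiently. It is a ketone. C1 is the carbonyl carbon: it holds O2 by a double bond, and it carries an ethyl group and the methylene carbon C5. C5 carries two hydrogens and B6. B6 has three neighbours, namely C5 and the oxygens of two methoxy groups. O2 is bonded to C1 alone, and the molecule is neutral, with no formal charge on any atom. The four atoms O2, C1, C5 and B6 form an open chain in that order, and every change in this step lies along this chain.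

Now the changes, read off the two drawings. B6-O2 forms, joining the two ends of that chain. B6-C5 breaks. C5-C1 rises to a double bond. C1-O2 drops to a single bond. The ethyl group, the two methoxy groups and the two hydrogens on C5 take no part: none of their bonds changes. No atom enters or leaves, and one neutral molecule gives one neutral isomer.

What is new in the product, `[CH2:5]=[C:1](CC)[O:2][B:6](OC)OC`, is the double bond between C1 and the methylene end C5, and the link from O2 to boron: O2 now bridges C1 and B6, and B6 bears three oxygens and no carbon.

Both barriers are electronic energies in the gas phase, counted from the reactant at its lowest located minimum, on geometries from B3LYP-D3(BJ)/def2-SVP. +0.3 kcal/mol: by so much this step's barrier moves from B3LYP/def2-SVP, 29.8 kcal/mol, to B3LYP-D3(BJ)/def2-SVP, 30.1 kcal/mol. That move has a median of +0.9 kcal/mol in its class (59 steps computed alike) and runs from 0.0 kcal/mol to +1.6 kcal/mol in eight of ten: this step lies inside that span. Add the class's median to a barrier at B3LYP/def2-SVP: in eight of ten or more of these steps the sum lay within 0.9 kcal/mol of the barrier at B3LYP-D3(BJ)/def2-SVP; on a next step of the class allow for as much. On this step itself 29.8 kcal/mol with the median added gives 30.7 kcal/mol, 0.6 kcal/mol from the 30.1 kcal/mol at B3LYP-D3(BJ)/def2-SVP: within that allowance; without the median added the miss is 0.3 kcal/mol; this step is one of the 59 steps counted.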